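What do the drawn structures show before any energy is known? In `CC[S:1]C` the sulfur S1 carries an ethyl and a methyl group and nothing else. In `C[C@@:8]1(C(F)(F)F)[O:3][O:7]1` the atoms O3, O7 and C8 make a three-membered ring, and C8 also holds a methyl group and a trifluoromethyl group. The products are `CC[S@@:1](C)=[O:3]` and `C[C:8](C(F)(F)F)=[O:7]`. One oxygen atom changes its owner: S1-O3 forms, O3-O7 breaks, O3-C8 breaks, and O7-C8 rises to a double bond.

What would one expect from this alone? The forecaster reasoned that the lone pairs on S1 and its two alkyl groups should make the sulfur a strong nucleophile. It reasoned that the trifluoromethyl group on C8 should make the transferred oxygen electrophilic and should weaken the ring bonds. The forecaster expected a small climb that would remain above nothing, since it thought that a polar transition state would get no help from a solvent. For the energy of the whole step, the forecaster argued that a weak peroxide bond and a ring bond would be traded for a strong carbonyl and a strong sulfur-oxygen bond. It expected a very large release of energy.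

Which number is meant by the barrier has to be settled before any is quoted: energies are given in electronic energy at ωB97M-V/def2-TZVP//B3LYP-D3(BJ)/def2-SVP in the gas phase, unless something else is named, and a barrier is counted from the separated molecules. For this saddle point the calculation gives a 2.2 kcal/mol barrier in electronic energy above the separated molecules at ωB97M-V/def2-TZVP//B3LYP-D3(BJ)/def2-SVP in the gas phase. On the height, the blind forecast of 7.0 kcal/mol for the barrier in electronic energy above the separated molecules at ωB97M-V/def2-TZVP//B3LYP-D3(BJ)/def2-SVP in the gas phase came out 4.8 kcal/mol too high. On the energy of the step as a whole, the blind forecast of -72.0 kcal/mol for the reaction energy in electronic energy between the separate, relaxed molecules of the two sides at ωB97M-V/def2-TZVP//B3LYP-D3(BJ)/def2-SVP in the gas phase came out 20.8 kcal/mol too low.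

How does the same saddle point look in other kinds of energy? With the vibrations at rest counted in, the calculation finds that going from electronic energy to electronic energy with zero-point energy moves the barrier by 0.3 kcal/mol, which counts as about the same. One kind further on, going from electronic energy to enthalpy moves the barrier by 0.4 kcal/mol, which counts as about the same. What does the free energy do? According to the calculation, going from electronic energy to free energy (harmonic, 1 atm) raises the barrier by 12.1 kcal/mol.

Two choices are still open inside a free energy. One is the standard state. The standard state of a free energy for dissolved species takes each of them at a concentration of one mole per litre, where the gas convention takes each at a pressure of one atmosphere. With that concentration the calculation gives a 12.4 kcal/mol barrier in free energy (harmonic, 1 M) above the separated molecules at ωB97M-V/def2-TZVP//B3LYP-D3(BJ)/def2-SVP in the gas phase. The other choice is how the low modes are treated, and for that the calculation gives a 15.3 kcal/mol barrier in free energy (low modes after Grimme, 1 atm) above the separated molecules at ωB97M-V/def2-TZVP//B3LYP-D3(BJ)/def2-SVP in the gas phase.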